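`O=[S:9]1(=O)[CH2:7][CH:6]=[C:8](c2ccccc2Cl)[CH2:3]1`

Which bonds are made and broken at S9, C7, C6, C8 and C3 in `O=[S:9]1(=O)[CH2:7][CH:6]=[C:8](c2ccccc2Cl)[CH2:3]1>>O=[S:9]=O.Clc1ccccc1[C:8]([CH:6]=[CH2:7])=[CH2:3]`?

As drawn, from left to right, this step is a cheletropic loss of sulfur dioxide from a 3-sulfolene to a diene.

What does the reactant hold? Its ring has five atoms, in the order S9, C7, C6, C8, C3, closing back on S9. S9 carries two doubly bonded oxygens, and its two ring bonds go to C7 and C3. C7 and C3 are methylene carbons. C6 bears one hydrogen and is double-bonded to C8, and C8 carries an ortho-chlorophenyl group.

Which bonds are lost? Two bonds break, C7-S9 and C3-S9, and S9 has no other bond to carbon.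

What changes along the carbon chain? C7-C6 rises to a double bond and C8-C3 rises to a double bond, while C6-C8 drops to a single bond. No bond forms between atoms that stand unbonded in the reactant.

What is new in the products? In `O=[S:9]=O`, S9 bears its two oxygens alone. The ring is gone: the diene `[CH2:7]=[CH:6][C:8](=[CH2:3])c1ccccc1Cl` is an open chain with C7 and C3 as its two methylene ends.

One level throughout, B3LYP-D3(BJ)/def2-SVP, gas phase, geometries and harmonic frequencies included; in this class one molecule passes through the saddle point; each barrier is taken from the reactant at its lowest located minimum.

The zero-point energy is the vibrational energy left at absolute zero; the saddle point's share less the starting point's is added to the electronic barrier.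

With zero-point energy the barrier of this step reads 17.4 kcal/mol, in electronic energy 19.3 kcal/mol: they differ by the correction, -1.9 kcal/mol.

488 of this class's steps give a median correction of -2.0 kcal/mol; their middle four fifths span -2.2 kcal/mol to -1.7 kcal/mol; the step told here lies inside that range.

For a further step of the class: its electronic barrier less 2.0 kcal/mol, margin 0.3 kcal/mol: enough in at least four of five counted steps.

19.3 kcal/mol less 2.0 kcal/mol leaves 17.3 kcal/mol; computed: 17.4 kcal/mol; the gap, 0.1 kcal/mol, lies inside the margin. With the geometries unchanged, a better level, ωB97M-V/def2-TZVP, gives this step an electronic barrier of 33.2 kcal/mol.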